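`Br[C:3]#[N+:5][O-:7].CS(=O)(=O)[C:8]#[N:9]`

A bromine atom sits on C3 of `Br[C:3]#[N+:5][O-:7]`, the carbon of the triple bond C3-N5; N5 carries a formal positive charge, and O7, bonded to N5, carries a formal negative charge. In `CS(=O)(=O)[C:8]#[N:9]` the sulfur of a methylsulfonyl group is bonded to C8, the carbon of the triple bond N9-C8, and N9 is a terminal nitrogen with no substituent. The step as drawn is `Br[C:3]#[N+:5][O-:7].CS(=O)(=O)[C:8]#[N:9]>>CS(=O)(=O)[c:8]1[o:7][n:5][c:3](Br)[n:9]1`. The step drawn here, read from left to right, is a 1,3-dipolar cycloaddition of a nitrile oxide to a nitrile. One reactant is bromonitrile oxide and the other is methanesulfonyl cyanide. The product side holds a single molecule, a neutral oxadiazole, whose five-membered ring contains one oxygen, two nitrogens and two carbons. Two bonds form: C3-N9 joins the carbon of the nitrile oxide to the nitrogen of the nitrile, and O7-C8 joins the oxygen of the nitrile oxide to the carbon of the nitrile. In one drawn form of the ring, C3-N5 drops to a double bond and N9-C8 drops to a double bond. The formal charges on N5 and O7 are gone, and the product is drawn with none. The energies are electronic, in the gas phase; one set of geometries, optimised at B3LYP-D3(BJ)/def2-SVP, serves both levels; a reaction energy is the difference between the separate, relaxed molecules of the two sides. This step's reaction energy is -62.3 kcal/mol at B3LYP-D3(BJ)/def2-SVP and -57.9 kcal/mol at B3LYP-D3(BJ)/def2-TZVP; that is a shift of +4.4 kcal/mol. In this class, with 66 steps counted, the same change of level shifts the reaction energy by +5.7 kcal/mol in the median, by +4.7 kcal/mol to +6.2 kcal/mol in eight of ten; this step, one of those counted, lies under that span. As to a further step of the class, add 5.7 kcal/mol to its reaction energy at B3LYP-D3(BJ)/def2-SVP to estimate the one at B3LYP-D3(BJ)/def2-TZVP, usually to within 1.0 kcal/mol, as far as that span reaches from the median; it is the shift's spread that the margin measures: how near either level comes to the true value is another matter. For this step the rule yields -62.3 kcal/mol plus 5.7 kcal/mol, that is -56.6 kcal/mol; the value computed at B3LYP-D3(BJ)/def2-TZVP is -57.9 kcal/mol, a gap of 1.3 kcal/mol, outside the margin.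

How often such an estimate holds was counted on some computed cases of the class; for further cases it may hold less often.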